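A: Start with `CCO[C:7]([O:5][CH2:9][CH:6]=[CH2:8])=[CH2:4]`. C7 carries the ethoxy group, is joined to O5 and holds the methylene end C4 by a double bond. From O5 the chain runs to C9, then to C6, which is joined to the other methylene end, C8, by a double bond.

B: Is the ethoxy group the only substituent on the reacting atoms?

A: Yes. C4, C8 and C9 are plain methylene carbons, and C6 carries one hydrogen.

B: Which bonds have to change?

A: Read them off `CCO[C:7]([O:5][CH2:9][CH:6]=[CH2:8])=[CH2:4]>>CCO[C:7](=[O:5])[CH2:4][CH2:8][CH:6]=[CH2:9]`. C4-C8 forms and O5-C9 breaks. C7-O5 rises to a double bond, as does C9-C6. C4-C7 drops to a single bond, as does C6-C8. What comes out is `[CH2:9]=[CH:6][CH2:8][CH2:4][C:7](=[O:5])OCC`, with the ester group at C7.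

B: Then where is the fork?

A: In the shape. Both paths make and break the same bonds. At the transition state, C4, C7, O5, C9, C6 and C8 form a ring of six atoms, and the two paths go by the names chair and boat.

B: What would one expect from the structures?

A: The forecaster reasoned that the chair would keep the two three-atom halves staggered. It reasoned that the boat would eclipse the partial bonds. The forecaster thought that nothing in this substrate would enforce a boat. The forecaster expected that the eclipsing in the boat would be the main source of any difference. The forecaster expected that the chair transition state would lie below the boat by the margin typical of an unconstrained array of this kind. What follows is electronic energy at ωB97M-V/def2-TZVP on geometries from B3LYP-D3(BJ)/def2-SVP in the gas phase wherever nothing else is named, with each barrier counted from the reactant at its lowest located minimum. The blind forecast that the chair path would have the lower barrier holds: the barrier in electronic energy above the reactant at its lowest located minimum at ωB97M-V/def2-TZVP//B3LYP-D3(BJ)/def2-SVP in the gas phase on the boat path, 27.6 kcal/mol, is higher than that on the chair path, 24.7 kcal/mol. As for the margin between the two, the blind forecast of 4.0 kcal/mol for the gap by which the chair path would lie below the other, both barriers taken in electronic energy above the reactant at its lowest located minimum at ωB97M-V/def2-TZVP//B3LYP-D3(BJ)/def2-SVP in the gas phase, came out 1.1 kcal/mol too large, which counts as a hit.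

B: What do the two saddle points look like?

A: By bond order is meant the Wiberg bond order in the IAO basis, at B3LYP-D3(BJ)/def2-SVP. The chair saddle point shows C4-C8 at 2.45 Å and O5-C9 at 1.85 Å at the chair transition state. At the chair transition state, O5-C9 is further along than C4-C8.

B: And the boat?

A: The boat saddle point has C4-C8 at 2.54 Å and O5-C9 at 1.88 Å at the boat transition state. O5-C9 is further along than C4-C8 at the boat transition state.

B: Where do they sit along the reaction?

A: The transition state is early in both paths.

B: And where do the paths end?

A: The reaction energy in electronic energy between the separate, relaxed molecules of the two sides at ωB97M-V/def2-TZVP//B3LYP-D3(BJ)/def2-SVP in the gas phase on the boat path, -36.4 kcal/mol, and that on the chair path, -36.4 kcal/mol, are about the same.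

B: Put the two barriers side by side.

A: The barrier in electronic energy above the reactant at its lowest located minimum at ωB97M-V/def2-TZVP//B3LYP-D3(BJ)/def2-SVP in the gas phase of the chair path lies 2.9 kcal/mol below that of the boat path. The chair path is favoured over the boat path, of the paths computed.

B: And with the energies taken at the level of the geometries?

A: The barrier in electronic energy above the reactant at its lowest located minimum at B3LYP-D3(BJ)/def2-SVP in the gas phase on the chair path, 20.1 kcal/mol, is lower than that on the boat path, 22.5 kcal/mol.

B: What sets the two transition states apart?

A: Begin with what they share. The two paths are about the same in the O5-C9 distance, the share of its change in bond order that C4-C8 has made and the share of its change in bond order that O5-C9 has made, all at the transition state. That leaves the forming bond. C4-C8 at the boat transition state, 2.54 Å, is longer than that bond at the chair transition state, 2.45 Å.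

B: Does the C4-C8 distance at the transition state go along with the barrier here?

A: In this pair the lower barrier in electronic energy above the reactant at its lowest located minimum at ωB97M-V/def2-TZVP//B3LYP-D3(BJ)/def2-SVP in the gas phase goes with the shorter C4-C8 distance at the transition state.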